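How high is the barrier for this hydrogen shift on palladium? Let us get the structures on the board and read them from the metal outward.

`[Pd+:3]<-1([C@H:5](C(=O)OC)[CH2:4]c2ccc(cc2C)NC(=O)c2cnc(C(C)(C)C)cn2)<-[P:2](CCC[P:1]1(C)C)(C)C>>[PdH+:3]<-1<-2(<-[P:1](C)(CCC[P:2]2(C)C)C)<-[CH:4](=[CH:5]1C(=O)OC)c1c(cc(NC(=O)c2ncc(nc2)C(C)(C)C)cc1)C`

The step is the loss of a beta hydrogen from a cationic palladium alkyl to the metal. An arrow in the drawing shows a ligand atom that lends electrons to the metal, and arrows from neighbouring carbons stand together for one side-on hold. The origin of energies and geometries is OrbMol v2, a neural network potential. Reading from Pd3, we find that the ligands of Pd3 at the start include bis(dimethylphosphino)propane. Its methylene chain runs from P1 to P2 and completes a ring through Pd3. The other partner on the metal is a carbon chain: C5 bonds to Pd3 and carries a methyl ester, and its neighbour C4 carries an aryl ring. That ring has a methyl group beside the attachment point and, opposite that point, an amide nitrogen, and the amide carbonyl leads out to a pyrazine ring with a tert-butyl group. As drawn, Pd3-H4 forms, and C4-H4 breaks; C4 joins Pd3 as part of the bound alkene. It is not drawn, but at the start H4 and C4 are already held by Pd3, an agostic contact. At the start C5 stands across Pd3 from P2, at the end the former H4 from P1, and no rearranged form was calculated.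

The forecaster, who had the structures, the kind of step and a remark on the starting form and no number, reasoned that the start was already far along the path, with H4 leaning on the cationic metal, C4-H4 stretched and little bond breaking left. It took the main cost to be rotating the C4-C5 axis toward the plane of the metal while H4 moved in. It judged the compact diphosphine a strong donor, yet it disliked the hydride ending up opposite P1, and that pushed the product uphill. The ester on C5 made the alkene electron-poor and a weak donor to the cationic centre, and the ortho methyl twisted the aryl on C4 and limited what the new double bond gained from it. It treated the amide and the distant pyrazine as spectators, assuming no folding back. It therefore placed the hydride-alkene product somewhat above the agostic minimum, with a barrier only slightly higher. It pictured a late, product-like saddle point, with Pd3-H4 almost a full bond and C4-H4 well stretched, as the reverse insertion looked almost barrierless.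

The forecast now meets the calculation, and we mark three points along the path: the outset, the top and the finish. OrbMol v2 was fitted to ωB97M-V/def2-TZVPD, and a small network trained at that level on like steps corrected the electronic energies. The system bears a single positive charge in all, and no counterion was included. Energies are gas-phase electronic energy, measured from the starting form. The path crosses a barrier of 3.7 kcal/mol. The path started from one starting conformer. On the barrier the forecaster said 7.0 kcal/mol, which is 3.3 kcal/mol too high. The second minimum sits 1.6 kcal/mol above the first. The guess of 5.0 kcal/mol for end minus start came out 3.4 kcal/mol too high. In one direction, forward or back, the barrier is near the error of the method. Zero-point energy is left out of the electronic energies, while a hydrogen moves in this step.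

With the energies on the board, we follow the hydrogen along the path. C4-H4 is 1.20 Å at the outset and 1.71 Å at the top. On C4-H4 in the transition state the forecaster gave 1.55 Å, which is 0.16 Å too short. Pd3-H4 runs from 1.59 Å at the top to 1.57 Å at the finish. The guess of 1.58 Å for Pd3-H4 in the transition structure lay 0.01 Å too short. At the top the angle C4-H4-Pd3 is 89°, at the finish 73°. Next we watch the carbon pair that becomes the alkene. At the outset Pd3-C4 is 2.34 Å, at the top 2.32 Å, and Pd3-C5 moves from 2.06 Å through 2.15 Å at the top to 2.27 Å. C5-C4 is 1.49 Å at the outset, 1.41 Å at the top and 1.37 Å at the finish. At the end the two groups on the bound alkene stand on opposite sides of the double bond. The phosphorus atoms get the last look. At the outset Pd3-P1 is 2.26 Å, at the top 2.33 Å, at the finish 2.37 Å, and at the top Pd3-P2 reads 2.27 Å; it is 2.33 Å at the outset and 2.24 Å at the finish. One limit stays on the board with all of this. Only this step of the cycle was calculated.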